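Begin at the reactant end, where no bond has started to change, and accept nothing that the structures do not show. The reaction as drawn is `Clc1ccc([C:7]#[CH:1])cc1.C[S:4][OH:2]>>C[S@@:4]([C:7](c1ccc(Cl)cc1)=[CH2:1])=[O:2]`. The step drawn here, read from left to right, is a syn addition of a sulfenic acid to an alkyne over five centres, giving the vinyl sulfoxide.

Check that name against the labels, one atom at a time. In `[CH:1]#[C:7]c1ccc(Cl)cc1` the terminal carbon C1 carries its own hydrogen, C7 carries the chlorinated benzene ring, and C1-C7 is drawn as a triple bond. In `C[S:4][OH:2]` S4 holds a methyl group and O2, and O2 holds H2. On the right of the arrow the former H2 stands on C1, S4 stands on C7, and O2 stands on S4 alone. C1 now has two hydrogens, its own and the former H2, and C1-C7 is drawn double, as is S4-O2, which was single. Two bonds form, C1-H2 and C7-S4, and one breaks, O2-H2. Count the named atoms: C1, C7, S4, O2 and H2, five in all. The methyl group on S4 and the ring on C7 stay where they are as drawn.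

Nothing in the drawing gives a distance or a height, and for those the calculation has to speak. What follows is electronic energy at B3LYP-D3(BJ)/def2-SVP in the gas phase, with each barrier counted from the complex of the two partners, wherever nothing else is named. Bond orders are Wiberg bond orders in the IAO basis and charges are IAO charges.

Look at C1-H2, C7-S4 and O2-H2 on the climb: how long are they, and what orders do they carry? 26% into the stretch of the path in which the bonds change, the electronic energy at B3LYP-D3(BJ)/def2-SVP in the gas phase stands at 11.1 kcal/mol above the complex of the two partners; C1-H2 is 1.76 Å long (bond order 0.12), C7-S4 is 2.62 Å long (0.13), O2-H2 is 1.00 Å long (0.75).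

Where, then, does the transition state lie? 51% of the stretch of the path in which the bonds change lies before the transition state. And judged by the bonds themselves? Judged by how far the bond changes have come at the transition state, 39% on average (under 40% early, over 60% late), the transition state is early; the per cent of the stretch says where it lies on the way, which is another measure.

How high does the transition state stand? The calculation gives a barrier of 15.6 kcal/mol in electronic energy above the complex of the two partners at B3LYP-D3(BJ)/def2-SVP in the gas phase. Right beside it stands a barrier of 19.5 kcal/mol in electronic energy above the complex of the two partners at ωB97M-V/def2-TZVP//B3LYP-D3(BJ)/def2-SVP in the gas phase.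

Now test H2, the one atom with a bond on each side of the change. Do O2-H2 and C1-H2 change together or one after the other? Along the path O2-H2 and C1-H2 change together. Which of the two is further along at the transition state? O2-H2 and C1-H2 are about equally far along at the transition state.

Go on beyond the transition state. What has become of C1-H2, C7-S4 and O2-H2 there? 95% into the stretch of the path in which the bonds change, the electronic energy at B3LYP-D3(BJ)/def2-SVP in the gas phase stands at 10.0 kcal/mol below the complex of the two partners; C1-H2 is 1.10 Å long (bond order 0.89), C7-S4 is 2.03 Å long (0.73), O2-H2 is 1.96 Å long (0.05).

From the point at 95% of that stretch the energy has 7.4 kcal/mol yet to fall to the minimum at the product end of the path. For the step as drawn, the calculation finds a reaction energy of -17.4 kcal/mol in electronic energy between the minima at the two ends of the path at B3LYP-D3(BJ)/def2-SVP in the gas phase.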